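What happens in `OC1[CH2:1][CH:4]1[OH:5].O=[C:6]=[NH:2]>>O=[C:6]([NH2:2])[CH2:1]C(O)[CH:4]=[O:5]`: which bonds change between which atoms, and what barrier does the step carry?

Two bonds have to be made, C1-C6 and N2-H5, and two have to be broken, C1-C4 and O5-H5. By its class are meant the steps of two public data sets, computed anew, that share its pattern of bonds formed, broken and changed in order between the same elements.

Take the two molecules in turn. `OC1[CH2:1][CH:4]1[OH:5]` is a cyclopropane with a hydroxyl group on each of two ring carbons. C1 is the methylene carbon of the ring and bears two hydrogens. C4 bears one hydrogen and the hydroxyl group made up of O5 and H5. The third ring carbon has no label; it bears one hydrogen and the other hydroxyl group, and it is bonded to C1 and to C4. C1-C4 is therefore a bond of the three-membered ring, the one between the methylene carbon and the carbon that holds O5. `[NH:2]=[C:6]=O` is isocyanic acid. C6 has a double bond to its oxygen and a double bond to N2, and N2 bears one hydrogen.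

In this step the two molecules join at C1-C6, and H5 passes from O5 to N2 as the new N2-H5 bond forms. C6-N2 drops to a single bond, and C4-O5 rises to a double bond. At the saddle point the reacting atoms form a ring of six atoms: C1, C4, O5, H5, N2 and C6.

The product, `[NH2:2][C:6](=O)[CH2:1]C(O)[CH:4]=[O:5]`, is an open chain. C6 is now an amide carbon, bonded to C1, with N2 bearing two hydrogens. C4 is now an aldehyde carbon, with O5 as its carbonyl oxygen.

Gas phase, electronic energies, barriers from the separated molecules; the geometries come from B3LYP-D3(BJ)/def2-SVP. The barrier of this step: 44.9 kcal/mol at M06-2X/def2-TZVP; 44.4 kcal/mol at ωB97M-V/def2-TZVP; the move, -0.5 kcal/mol. The class's own record, 130 steps computed alike: a median move of +0.6 kcal/mol, eight of ten from -0.6 kcal/mol to +1.4 kcal/mol: this step lies inside that span. For a next step of this class computed alike: add the class's median to the barrier at M06-2X/def2-TZVP and allow for 1.2 kcal/mol: in eight of ten or more of these steps the sum lay that near the barrier at ωB97M-V/def2-TZVP. This step's own sum, 45.5 kcal/mol, misses its barrier at ωB97M-V/def2-TZVP by 1.1 kcal/mol: within the allowance; with nothing added the two barriers lie 0.5 kcal/mol apart; this step is itself among the 130 steps counted.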